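In `C[CH2:8][C@H:1](C=O)[N+:5](C)(C)[O-:4]>>C/[CH:8]=[CH:1]/C=O.C[N:5](C)[OH:4]`, H8-C8 and C1-N5 have to break and H8-O4 has to form. As drawn, from left to right, this step is a Cope elimination.

The reactant, `C[CH2:8][C@H:1](C=O)[N+:5](C)(C)[O-:4]`, is an aldehyde with a chain of four carbons and an amine oxide group on the carbon next to the carbonyl group. That carbon is C1. It bears four different groups, namely the formyl group, N5, C8 and a hydrogen atom, and it is drawn as a defined stereocentre. N5 bears two methyl groups, O4 and C1, and carries a formal positive charge. O4 is bonded to N5 alone and carries a formal negative charge, so the reactant is neutral overall. C8 is a methylene carbon: it bears a methyl group, C1 and two hydrogen atoms, one of which is H8. The reacting atoms are thus C8, C1, N5 and O4, linked in a chain, with H8 on C8 at one end and O4 at the other.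

H8 passes from C8 to O4, an oxygen atom of the same molecule. C1-N5 breaks, and C8-C1 rises to a double bond. The formyl group and the three methyl groups keep all their bonds. Two neutral molecules result. One is the enal `C/[CH:8]=[CH:1]/C=O`, in which C8 and C1 each bear one hydrogen atom and C1 is no longer a stereocentre. The other is dimethylhydroxylamine, `C[N:5](C)[OH:4]`, in which O4 now bears the former H8 and neither O4 nor N5 has a formal charge.

In this class one molecule passes through the saddle point; level, geometries and harmonic frequencies: B3LYP-D3(BJ)/def2-SVP, gas phase; both barriers count from the reactant at its lowest located minimum. The energy that vibrations keep at absolute zero, the zero-point energy, differs between starting point and saddle point: that difference is added. A correction of -4.0 kcal/mol leads from 10.5 kcal/mol in electronic energy to 6.5 kcal/mol with zero-point energy. Over 63 counted reactions of the class: a median of -4.3 kcal/mol, -4.8 kcal/mol to -3.5 kcal/mol for four in five. For a further reaction of the class: its electronic barrier less 4.3 kcal/mol, margin 0.8 kcal/mol: enough in at least four of five counted reactions. Here: 10.5 kcal/mol less 4.3 kcal/mol leaves 6.2 kcal/mol, against 6.5 kcal/mol computed: 0.3 kcal/mol apart, inside the margin. On the same geometries the more reliable ωB97M-V/def2-TZVP gives this step an electronic barrier of 23.8 kcal/mol.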